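`CC(C)[C:7]1=[C:1](C)[CH2:5][CH:11]=[CH:9][CH2:8]1`

The question is how high the barrier of this step is, and from which starting point, at which level and in which medium that number is counted.

The ring holds six carbons. C5 and C8 are its two saturated carbons, and each carries one hydrogen of interest, H5 on C5 and H8 on C8. C5 has C1 and C11 as ring neighbours, while C8 has C7 and C9. The methyl group sits on C1, next to C5, and the isopropyl group sits on C7, next to C8. Neither group stands on C5 or C8. C7-C1 and C11-C9 are the two double bonds as drawn. The reaction is `CC(C)[C:7]1=[C:1](C)[CH2:5][CH:11]=[CH:9][CH2:8]1>>CC(C)[c:7]1[c:1](C)[cH:5][cH:11][cH:9][cH:8]1.[H][H]`. As drawn, from left to right, this step is a loss of dihydrogen from a cyclohexa-1,4-diene to an arene. In it, H8-C8 and C5-H5 break and H8-H5 forms.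

The forecaster reasoned that both carbon-hydrogen bonds must be largely broken before the new bond and the arene develop. It judged the methyl and isopropyl groups too remote from the moving hydrogens to matter. The forecaster reasoned that the gain from the arene would be offset by trading two carbon-hydrogen bonds for one hydrogen-hydrogen bond and one extra carbon-carbon pi system. The step should still run downhill on the electronic surface. The alkyl groups should add a small extra gain.

What follows is electronic energy at ωB97M-V/def2-TZVP on geometries from B3LYP-D3(BJ)/def2-SVP in the gas phase wherever nothing else is named, with each barrier counted from the reactant at its lowest located minimum. The climb to the saddle point comes out as a 48.6 kcal/mol barrier in electronic energy above the reactant at its lowest located minimum at ωB97M-V/def2-TZVP//B3LYP-D3(BJ)/def2-SVP in the gas phase. The blind forecast of 43.0 kcal/mol for the barrier in electronic energy above the reactant at its lowest located minimum at ωB97M-V/def2-TZVP//B3LYP-D3(BJ)/def2-SVP in the gas phase lies 5.6 kcal/mol under the calculated value. Counted from the end of the path on the reactant side, the step has a 48.6 kcal/mol barrier in electronic energy above the minimum at the reactant end of the path at ωB97M-V/def2-TZVP//B3LYP-D3(BJ)/def2-SVP in the gas phase.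

The level of theory is the next thing to vary. Keeping the structures of the saddle point and of the minima on both sides as B3LYP-D3(BJ)/def2-SVP gave them, the barrier in electronic energy above the reactant at its lowest located minimum in the gas phase is 44.8 kcal/mol at B3LYP-D3(BJ)/def2-SVP, 49.5 kcal/mol at M06-2X/6-311+G(d,p), 45.0 kcal/mol at PBE0-D3(BJ)/def2-SVP, 50.3 kcal/mol at ωB97X-D/def2-TZVP and 48.6 kcal/mol at ωB97M-V/def2-TZVP. Each of the other levels can now be set beside the one that produced the geometries. Set against B3LYP-D3(BJ)/def2-SVP, M06-2X/6-311+G(d,p)//B3LYP-D3(BJ)/def2-SVP raises the barrier, counted from the reactant at its lowest located minimum, by 4.7 kcal/mol, both in electronic energy in the gas phase. In the same comparison, set against B3LYP-D3(BJ)/def2-SVP, ωB97X-D/def2-TZVP//B3LYP-D3(BJ)/def2-SVP raises the barrier, counted from the reactant at its lowest located minimum, by 5.5 kcal/mol, both in electronic energy in the gas phase. Likewise, set against B3LYP-D3(BJ)/def2-SVP, PBE0-D3(BJ)/def2-SVP//B3LYP-D3(BJ)/def2-SVP moves the barrier, counted from the reactant at its lowest located minimum, by 0.2 kcal/mol, which counts as about the same, both in electronic energy in the gas phase.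

Solvent comes last. Going from the gas phase to a conductor-like polarizable continuum model of acetonitrile at B3LYP-D3(BJ)/def2-SVP, in electronic energy, moves the barrier, counted from the reactant at its lowest located minimum, by 0.5 kcal/mol, which counts as about the same, and going from the gas phase to the SMD (solvation model based on density) continuum model of acetonitrile at B3LYP-D3(BJ)/def2-SVP, in electronic energy, moves the barrier, counted from the reactant at its lowest located minimum, by 0.2 kcal/mol, which counts as about the same. For the second solvent, going from the gas phase to a conductor-like polarizable continuum model of toluene at B3LYP-D3(BJ)/def2-SVP, in electronic energy, moves the barrier, counted from the reactant at its lowest located minimum, by 0.3 kcal/mol, which counts as about the same, and going from the gas phase to the SMD (solvation model based on density) continuum model of toluene at B3LYP-D3(BJ)/def2-SVP, in electronic energy, moves the barrier, counted from the reactant at its lowest located minimum, by 0.1 kcal/mol, which counts as about the same.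

What remains is where the step leads. The path ends with a -1.0 kcal/mol reaction energy in electronic energy between the minima at the two ends of the path at ωB97M-V/def2-TZVP//B3LYP-D3(BJ)/def2-SVP in the gas phase. The step also carries a -3.6 kcal/mol reaction energy in electronic energy between the minima at the two ends of the path at B3LYP-D3(BJ)/def2-SVP in the gas phase. The two sides show a 0.4 kcal/mol reaction energy in electronic energy between the separate, relaxed molecules of the two sides at ωB97M-V/def2-TZVP//B3LYP-D3(BJ)/def2-SVP in the gas phase. The blind forecast of -5.0 kcal/mol for the reaction energy in electronic energy between the separate, relaxed molecules of the two sides at ωB97M-V/def2-TZVP//B3LYP-D3(BJ)/def2-SVP in the gas phase lies 5.4 kcal/mol under the calculated value.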